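Exam question: what shape does the transition state of `C1CO[B:6]([CH2:4][C:1]#[CH:7])O1.COCC[CH:2]=[O:5]>>COCC[C@H:2]([CH:7]=[C:1]=[CH2:4])[O:5][B:6]1OCCO1` have, and what does it cost to reach it?

As drawn, from left to right, this step is a propargylboration of an aldehyde, in which the far end of the triple bond takes the carbonyl carbon over a ring of six. Partner A is `[CH:7]#[C:1][CH2:4][B:6]1OCCO1`, which bears C1, C4, B6 and C7, and partner B is `COCC[CH:2]=[O:5]`, which bears C2 and O5.

Start with the drawn structures. In partner A, B6 stands in a five-membered ring with two oxygen atoms and two methylene carbons, and it carries the methylene carbon C4 outside that ring. C4 is bonded to C1, and C1 is joined by a triple bond to C7, which carries one hydrogen. In partner B, C2 is the carbonyl carbon, double-bonded to O5. It carries one hydrogen and a chain of two methylene groups that ends in a methoxy group.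

Two bonds must form, C7-C2 and B6-O5, and one must break, C4-B6. The drawn product also asks for changes in bond type: O5-C2 drops to a single bond, C1-C4 rises to a double bond, and C7-C1 goes from triple to double. The atoms C7, C2, O5, B6, C4 and C1 make up the ring of six at the transition state. Three questions are open. Do the three bonds change in step? Which partner hands over charge? What does each partner pay for being bent into shape?

By bond order is meant the Wiberg bond order in the IAO basis, by charge the IAO charge, at B3LYP-D3(BJ)/def2-SVP. The saddle point, with a single imaginary frequency of 293i cm-1, shows lengths of 2.20 Å for C7-C2 and 1.52 Å for B6-O5 and 1.74 Å for C4-B6 at the transition state. Which bond has come furthest there? At the transition state, C7-C2 is less advanced than B6-O5, and at the transition state, B6-O5 is further along than C4-B6. Counted in bond order, B6-O5 has covered 62% of the way to its product bond order at the transition state. For the carbon-carbon bond and the carbon-boron bond, C7-C2 has covered 31% of the way to its product bond order, and C4-B6 has covered 29% of the way to its product bond order. On average the three forming and breaking bonds stand at 40% of their change in bond order, and the transition state is central.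

Which bond carries the motion across the saddle point? Of the stretching of the three forming and breaking bonds in the imaginary mode, C7-C2 makes up 83%.

Now the charge. Partner B has given up 0.13 e of charge at the transition state, and partner A has taken up 0.13 e of charge at the transition state.

The cost comes next. Energies are given in electronic energy at ωB97M-V/def2-TZVP//B3LYP-D3(BJ)/def2-SVP in the gas phase and a barrier is counted from the separated molecules, unless something else is named. The electronic distortion energy of partner A at B3LYP-D3(BJ)/def2-SVP in the gas phase, 41.5 kcal/mol, is larger than that of partner B, 13.6 kcal/mol. Against this distortion stands an electronic interaction energy of -54.0 kcal/mol between the two distorted partners at the transition state at B3LYP-D3(BJ)/def2-SVP in the gas phase.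

How high is the climb from the separated molecules? The calculation gives a barrier that comes to 6.0 kcal/mol in electronic energy above the separated molecules at ωB97M-V/def2-TZVP//B3LYP-D3(BJ)/def2-SVP in the gas phase.

Where does the step end? The path ends at `C=C=C[C@@H](CCOC)OB1OCCO1`, with a reaction energy of -42.1 kcal/mol in electronic energy between the separate, relaxed molecules of the two sides at ωB97M-V/def2-TZVP//B3LYP-D3(BJ)/def2-SVP in the gas phase.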